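In `C1CC1[C:7]([CH:1]=[C:9]=[O:10])=[O:4]`, a cyclopropyl group sits on the ketone carbon C7, which bears O4 and is joined to C1. C1 carries one hydrogen and is the inner carbon of the ketene unit, whose outer carbon C9 bears O10. In `CO[C:2]#[CH:6]`, a methoxy group sits on the alkyne carbon C2, and the other alkyne carbon, C6, carries one hydrogen. The change as drawn is `C1CC1[C:7]([CH:1]=[C:9]=[O:10])=[O:4].CO[C:2]#[CH:6]>>CO[c:2]1[c:9](=[O:10])[cH:1][c:7](C2CC2)[o:4][cH:6]1`. As drawn, from left to right, this step is a [4+2] cycloaddition of an alpha-oxoketene with an alkyne to a 4H-pyran-4-one. The oxoketene supplies a chain of four atoms, O4, C7, C1 and C9, with O4 and C9 at its ends. The alkyne supplies two atoms, C2 and C6. Two bonds form. O4-C6 joins the ketone oxygen to the hydrogen-bearing alkyne carbon, and C9-C2 joins the outer ketene carbon to the methoxy-bearing alkyne carbon. No bond breaks. Within the chain, O4-C7 drops to a single bond, C1-C9 drops to a single bond, and C7-C1 rises to a double bond. C6-C2, a triple bond in the alkyne, is drawn as a double bond in the product. Neither the cyclopropyl ring nor the methoxy group changes its own bonds as drawn. The product `CO[c:2]1[cH:6][o:4][c:7](C2CC2)[cH:1][c:9]1=[O:10]` has a new six-membered ring of C2, C9, C1, C7, O4 and C6, in which O4 is the ring oxygen, bonded to C7 and C6, and C9 is a ring carbonyl carbon bearing O10. In this class two molecules meet at the saddle point; level, geometries and harmonic frequencies: B3LYP-D3(BJ)/def2-SVP, gas phase; both barriers count from the separated molecules. Vibrations keep half a quantum each even at absolute zero: the zero-point energy; its change on the way to the saddle point goes into the barrier. 17.4 kcal/mol in electronic energy, 18.4 kcal/mol with zero-point energy: a correction of +1.0 kcal/mol. 239 reactions of the class are counted: their median correction is +1.0 kcal/mol, and four of five run from +0.7 kcal/mol to +1.3 kcal/mol. A margin of 0.3 kcal/mol around the electronic barrier plus 1.0 kcal/mol took in at least four in five of these reactions: keep it for a further reaction. 17.4 kcal/mol plus 1.0 kcal/mol makes 18.4 kcal/mol; computed: 18.4 kcal/mol; the gap, 0.0 kcal/mol, lies inside the margin. On the same geometries the more reliable ωB97M-V/def2-TZVP gives this step an electronic barrier of 25.9 kcal/mol.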